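In `Fc1ccccc1[CH2:4][OH:7].CC(C)[CH:6]=[O:9]>>Fc1ccccc1[CH:4]=[O:7].CC(C)[CH2:6][OH:9]`, the bonds to be made are H4-C6 and H7-O9, and the bonds to be broken are H4-C4 and O7-H7. The step drawn here, read from left to right, is an uncatalysed transfer of two hydrogens from an alcohol to a carbonyl group. The alcohol is ortho-fluorobenzyl alcohol. Its six-membered benzene ring carries fluorine on one ring carbon and the carbon C4 on the neighbouring ring carbon. C4 bears the oxygen O7, the hydrogen H4 and one further, unnamed hydrogen, and O7 bears the hydrogen H7. The carbonyl partner is isobutyraldehyde. Its carbonyl carbon C6 bears one hydrogen and an isopropyl group and is joined to O9 by a double bond. As drawn, O9 bears no hydrogen, and both reactants are neutral, with no formal charge on any atom. Both hydrogens that change places start on the alcohol: H4 passes from carbon C4 to carbon C6, and H7 passes from oxygen O7 to oxygen O9. The two bonds that change order without being made or broken are the two carbon-oxygen bonds: C4-O7 rises to a double bond and C6-O9 drops to a single bond. No carbon-carbon bond forms or breaks, and the fluorine, the benzene ring and the isopropyl group keep their bonds as drawn. The products are ortho-fluorobenzaldehyde, whose C4 now bears one hydrogen and a doubly bonded O7, and isobutyl alcohol, whose C6 now bears two hydrogens, the former H4 among them, and whose O9 now bears the former H7. Barriers from the separated molecules, in electronic energy, in the gas phase, on geometries optimised at B3LYP-D3(BJ)/def2-SVP. At M06-2X/def2-TZVP this step's barrier is 24.2 kcal/mol, at ωB97M-V/def2-TZVP 25.1 kcal/mol: a move by +0.9 kcal/mol. Among the 92 steps of its class computed alike the median move is +1.3 kcal/mol; between +0.9 kcal/mol and +1.6 kcal/mol lie eight of ten: this step lies at the lower edge of that span. Add the class's median to a barrier at M06-2X/def2-TZVP: in eight of ten or more of these steps the sum lay within 0.4 kcal/mol of the barrier at ωB97M-V/def2-TZVP; on a next step of the class allow for as much. For this step too the sum came within the allowance: 25.5 kcal/mol, 0.4 kcal/mol from its barrier at ωB97M-V/def2-TZVP; with nothing added the two barriers lie 0.9 kcal/mol apart; this step is itself among the 92 steps counted.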